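`C[C:5]#[CH:6].C1CC1[S:4][OH:7]`

Notes to self on one saddle point, level by level. On the alkyne, C5 carries a methyl group and C6, the terminal carbon, carries its own hydrogen. On the other partner, S4 carries a cyclopropyl ring and O7, and O7 carries H7. The whole step as drawn: `C[C:5]#[CH:6].C1CC1[S:4][OH:7]>>C/[CH:5]=[CH:6]/[S@:4](C1CC1)=[O:7]`. Reading across, C5-H7 forms, C6-S4 forms and O7-H7 breaks. The hydrogen moves from oxygen to the methyl-bearing carbon, and sulfur lands on the terminal carbon. C5-C6 is drawn triple on the left and double on the right, and S4-O7 goes from single to double. The cyclopropyl ring is drawn intact on both sides, and O7 stays on S4.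

The step drawn here, read from left to right, is a syn addition of a sulfenic acid to an alkyne over five centres, giving the vinyl sulfoxide.

The saddle point and the minima on both sides were optimised at B3LYP-D3(BJ)/def2-SVP in gas phase. Every other level here is a single point on those structures. Open questions: how high is the barrier at the geometry's own level, what is the reaction energy, and how far do the two numbers differ from level to level?

What follows is electronic energy at B3LYP-D3(BJ)/def2-SVP in the gas phase, with each barrier counted from the separated molecules, wherever nothing else is named. The step has a barrier that comes to 11.8 kcal/mol in electronic energy above the separated molecules at B3LYP-D3(BJ)/def2-SVP in the gas phase. Its two ends are separated by a reaction energy of -26.3 kcal/mol in electronic energy between the separate, relaxed molecules of the two sides at B3LYP-D3(BJ)/def2-SVP in the gas phase.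

Now one level after another, starting with the one that keeps the basis set as it was. What does the step look like there? The calculation shows a barrier that comes to 17.6 kcal/mol in electronic energy above the separated molecules at B3LYP/def2-SVP//B3LYP-D3(BJ)/def2-SVP in the gas phase. Beside that stands a reaction energy of -20.4 kcal/mol in electronic energy between the separate, relaxed molecules of the two sides at B3LYP/def2-SVP//B3LYP-D3(BJ)/def2-SVP in the gas phase. As for the shift, in electronic energy in the gas phase, the change from B3LYP-D3(BJ)/def2-SVP to B3LYP/def2-SVP//B3LYP-D3(BJ)/def2-SVP raises the barrier, counted from the separated molecules, by 5.8 kcal/mol.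

Swap the basis set and B3LYP/6-31G(d) is next. How high is the saddle point on this basis set? The step comes out with a barrier that comes to 18.1 kcal/mol in electronic energy above the separated molecules at B3LYP/6-31G(d)//B3LYP-D3(BJ)/def2-SVP in the gas phase. The two ends of the step now stand apart by a reaction energy of -25.2 kcal/mol in electronic energy between the separate, relaxed molecules of the two sides at B3LYP/6-31G(d)//B3LYP-D3(BJ)/def2-SVP in the gas phase. In electronic energy in the gas phase, the change from B3LYP-D3(BJ)/def2-SVP to B3LYP/6-31G(d)//B3LYP-D3(BJ)/def2-SVP raises the barrier, counted from the separated molecules, by 6.3 kcal/mol.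

Back to the basis set of the geometry, this time with another functional. What are the two numbers here? This single point yields a barrier that comes to 9.5 kcal/mol in electronic energy above the separated molecules at PBE0-D3(BJ)/def2-SVP//B3LYP-D3(BJ)/def2-SVP in the gas phase. For the two ends it yields a reaction energy of -30.6 kcal/mol in electronic energy between the separate, relaxed molecules of the two sides at PBE0-D3(BJ)/def2-SVP//B3LYP-D3(BJ)/def2-SVP in the gas phase. In electronic energy in the gas phase, the change from B3LYP-D3(BJ)/def2-SVP to PBE0-D3(BJ)/def2-SVP//B3LYP-D3(BJ)/def2-SVP lowers the barrier, counted from the separated molecules, by 2.3 kcal/mol.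

The remaining level changes functional and basis set at once: M06-2X/6-311+G(d,p). What does the saddle point come to there? The step has a barrier that comes to 21.3 kcal/mol in electronic energy above the separated molecules at M06-2X/6-311+G(d,p)//B3LYP-D3(BJ)/def2-SVP in the gas phase. Its two ends are separated by a reaction energy of -18.9 kcal/mol in electronic energy between the separate, relaxed molecules of the two sides at M06-2X/6-311+G(d,p)//B3LYP-D3(BJ)/def2-SVP in the gas phase. In electronic energy in the gas phase, the change from B3LYP-D3(BJ)/def2-SVP to M06-2X/6-311+G(d,p)//B3LYP-D3(BJ)/def2-SVP raises the barrier, counted from the separated molecules, by 9.5 kcal/mol. Outside that comparison, ωB97M-V/def2-TZVP, which benchmarks usually find more accurate, gives this step a barrier of 19.0 kcal/mol and a reaction energy of -29.3 kcal/mol on the same geometries.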